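On seeing the two structures the forecaster thought of a double hydrogen transfer around a ring. Partner A is `C=N[NH:7][NH2:8]`, which bears H7, H8, N7 and N8, and partner B is `N=[C:5]=[NH:6]`, which bears C5 and N6. Read off the drawings, H7 has to leave N7 for C5, and H8 has to leave N8 for N6. That makes two bonds that form, C5-H7 and N6-H8, and two that break, H7-N7 and H8-N8. N7-N8 rises to a double bond, and N6-C5 drops to a single bond. The reacting atoms are C5, H7, N7, N8, H8 and N6, and they form a ring of six atoms. N7 carries one hydrogen and loses it. N8 carries two, so one remains there in the product. C5 ends up carrying the former H7 and both of its nitrogens, and N6 ends up with two hydrogens. The carbon-nitrogen double bond of partner A stands on N7 and does not change. The second nitrogen of partner B keeps its double bond to C5.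

The forecaster reasoned that delivering a hydrogen to carbon should be harder than delivering one to nitrogen. It thought the electrophilic carbon of partner B should help. It judged that one nitrogen among the two receiving atoms should make the barrier cheaper than a transfer to two carbons would be. The forecaster expected the transfer from nitrogen to nitrogen to run ahead, so N6-H8 should be the shorter forming bond and C5-H7 should trail. The forecaster concluded that the new nitrogen-nitrogen double bond and the reorganization at carbon should put the transition state in a central position.

Now to what the climb costs. Barriers are counted from the complex of the two partners; unless something else is named they are given in electronic energy, in the gas phase, at ωB97M-V/def2-TZVP//B3LYP-D3(BJ)/def2-SVP. Both partners have to change shape to reach the ring. The bill for partner A is 48.7 kcal/mol of electronic energy to distort partner A into its transition-state shape at B3LYP-D3(BJ)/def2-SVP in the gas phase. The bill for partner B is 38.8 kcal/mol of electronic energy to distort partner B into its transition-state shape at B3LYP-D3(BJ)/def2-SVP in the gas phase. Against these stands an electronic interaction energy of -42.5 kcal/mol between the two distorted partners at the transition state at B3LYP-D3(BJ)/def2-SVP in the gas phase. The 48.7 kcal/mol of electronic energy to distort partner A, the 38.8 kcal/mol of electronic energy to distort partner B and the electronic interaction energy of -42.5 kcal/mol between them add up to the barrier of 45.0 kcal/mol in electronic energy above the separated molecules at B3LYP-D3(BJ)/def2-SVP in the gas phase. The step itself comes with a barrier of 61.2 kcal/mol in electronic energy above the complex of the two partners at ωB97M-V/def2-TZVP//B3LYP-D3(BJ)/def2-SVP in the gas phase. The blind forecast of 28.0 kcal/mol for the barrier in electronic energy above the complex of the two partners at ωB97M-V/def2-TZVP//B3LYP-D3(BJ)/def2-SVP in the gas phase came out 33.2 kcal/mol too low.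

Then the orbitals of the two molecules. Partner A has the HOMO of partner A at -6.0 eV at B3LYP-D3(BJ)/def2-SVP and the LUMO of partner A at 0.2 eV at B3LYP-D3(BJ)/def2-SVP. Partner B has the HOMO of partner B at -7.7 eV at B3LYP-D3(BJ)/def2-SVP and the LUMO of partner B at 0.7 eV at B3LYP-D3(BJ)/def2-SVP. Two gaps can be set side by side from these. The gap from the HOMO of partner A to the LUMO of partner B at B3LYP-D3(BJ)/def2-SVP, 6.7 eV, is smaller than the gap from the HOMO of partner B to the LUMO of partner A at B3LYP-D3(BJ)/def2-SVP, 7.9 eV.

Next come the hydrogens on their way across the ring. H7 starts out with H7-N7 measuring 1.03 Å at the reactant end of the path and moves on to H7-N7 measuring 1.42 Å at the transition state. Its new bond to carbon ends the path with C5-H7 measuring 1.10 Å at the product end of the path, and the ring has C5-H7 measuring 1.26 Å at the transition state. The forecast of 1.45 Å for C5-H7 came out 0.19 Å too long. H8 starts out with H8-N8 measuring 1.02 Å at the reactant end of the path and moves on to H8-N8 measuring 1.08 Å at the transition state. The bond it is heading for ends the path with N6-H8 measuring 1.02 Å at the product end of the path, and the ring has N6-H8 measuring 1.68 Å at the transition state. The forecast of 1.30 Å for N6-H8 came out 0.38 Å too short. The guess that the transfer from nitrogen to nitrogen would run ahead does not hold: C5-H7, not N6-H8, is the shorter forming bond.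

Lengths are one view of the ring and bond orders are another. The bond orders are of Wiberg's kind, in the IAO basis and the charges are IAO charges, at B3LYP-D3(BJ)/def2-SVP. For the two new bonds, the bond order of C5-H7 at the transition state, 0.53, is larger than that of N6-H8, 0.18. For the two bonds being given up, the bond order of H8-N8 at the transition state, 0.73, is larger than that of H7-N7, 0.36. Between the heavy atoms the calculation has an N7-N8 bond order of 1.29 at the transition state and an N6-C5 bond order of 1.54. Charge crosses between the molecules as well: partner A has given up 0.39 e of charge at the transition state, and partner B has taken up 0.39 e of charge at the transition state. The motion at the top of the climb belongs to a single imaginary frequency of 811i cm-1. Of the stretching of the four forming and breaking bonds in the imaginary mode, H7-N7 makes up 48%.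

How far has each bond travelled? C5-H7 has covered 58% of the way to its product bond order at the transition state, and N6-H8 has covered 20% of the way to its product bond order. On the side of the bonds that break, H7-N7 has covered 60% of the way to its product bond order, and H8-N8 has covered 21% of the way to its product bond order. On average the four forming and breaking bonds stand at 40% of their change in bond order, alongside a synchronicity of 0.68 at the transition state. The blind forecast that the transition state would be central does not hold: this is an early transition state.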